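Four bonds have to change in this step: `CO[C:3]1=[N:1][C@H:4](c2ccc(C)cc2)[CH2:7]1>>CO[C:3](/[N:1]=[CH:4]\c1ccc(C)cc1)=[CH2:7]`. C7-C4 breaks, C7-C3 rises to a double bond, N1-C4 rises to a double bond, and C3-N1 drops to a single bond. No pair of atoms that was unbonded becomes bonded here. The methoxy group stands on C3, the tolyl group on C4, and C7 is the methylene of the ring. The step drawn here, read from left to right, is a four-electron ring opening of a 1-azetine.

What has to be known before anyone quotes a height for this step? How high is the saddle point, and what does "the barrier" mean when one saddle point can be counted in several kinds of energy? A height says nothing until its terms are named. Unless something else is named, an energy here is an electronic energy at ωB97M-V/def2-TZVP on geometries from B3LYP-D3(BJ)/def2-SVP in the gas phase, and a barrier is counted from the reactant at its lowest located minimum.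

The starting number for this saddle point is a barrier in electronic energy above the reactant at its lowest located minimum at ωB97M-V/def2-TZVP//B3LYP-D3(BJ)/def2-SVP in the gas phase that comes to 42.1 kcal/mol. What happens once the vibrations enter, beginning with zero-point energy? The calculation arrives at a barrier in electronic energy with zero-point energy above the reactant at its lowest located minimum at ωB97M-V/def2-TZVP//B3LYP-D3(BJ)/def2-SVP in the gas phase that comes to 40.0 kcal/mol. As a shift, going from electronic energy to electronic energy with zero-point energy at B3LYP-D3(BJ)/def2-SVP in the gas phase lowers the barrier, counted from the reactant at its lowest located minimum, by 2.1 kcal/mol.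

Enthalpy is the next kind to ask about. Here the step has a barrier in enthalpy above the reactant at its lowest located minimum at ωB97M-V/def2-TZVP//B3LYP-D3(BJ)/def2-SVP in the gas phase that comes to 40.1 kcal/mol. And free energy, in its harmonic form? The saddle point stands at a barrier in free energy (harmonic, 1 atm) above the reactant at its lowest located minimum at ωB97M-V/def2-TZVP//B3LYP-D3(BJ)/def2-SVP in the gas phase that comes to 40.3 kcal/mol.

Does the treatment of the soft vibrations matter? The treatment of low modes after Grimme places each vibration's entropy between that of a harmonic oscillator and that of a free rotor, the closer to the rotor the softer the vibration, while zero-point energy and enthalpy stay harmonic. With that treatment, the step has a barrier in free energy (low modes after Grimme, 1 atm) above the reactant at its lowest located minimum at ωB97M-V/def2-TZVP//B3LYP-D3(BJ)/def2-SVP in the gas phase that comes to 40.2 kcal/mol.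

One convention remains open, the standard state. What stands for the harmonic free energy at the other standard state? The answer is a barrier in free energy (harmonic, 1 M) above the reactant at its lowest located minimum at ωB97M-V/def2-TZVP//B3LYP-D3(BJ)/def2-SVP in the gas phase that comes to 40.3 kcal/mol. That same state with the Grimme treatment brings a barrier in free energy (low modes after Grimme, 1 M) above the reactant at its lowest located minimum at ωB97M-V/def2-TZVP//B3LYP-D3(BJ)/def2-SVP in the gas phase that comes to 40.2 kcal/mol.

Where does the step lead? The path carries a reaction energy of 3.8 kcal/mol in electronic energy between the minima at the two ends of the path at B3LYP-D3(BJ)/def2-SVP in the gas phase. It also carries a reaction energy of 9.5 kcal/mol in electronic energy between the minima at the two ends of the path at ωB97M-V/def2-TZVP//B3LYP-D3(BJ)/def2-SVP in the gas phase.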